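How far does the barrier of this step differ when the same saddle point is taken to other levels of theory?

Let us start from the drawn structures, `C[C:6](Cl)=[C:5]=O` and `[CH2:1]=[O:4]`. C6 carries a methyl group and a chlorine atom and is double-bonded to C5, and C5 carries the carbonyl oxygen. In the partner, C1 is a methylene end, double-bonded to O4. The product `C[C@@:6]1(Cl)[C:5](=O)[O:4][CH2:1]1` is drawn with a four-membered ring that contains one oxygen. Reading across the reaction, C6-C1 forms and C5-O4 forms, in the same step. C6-C5 drops to a single bond, and C1-O4 drops to a single bond.

The saddle point of this step and the minima on both sides were optimised at B3LYP-D3(BJ)/def2-SVP. Every other level in this answer is a single point on those geometries. That leaves three questions for us. How high does the saddle point stand? What does each other level do to that barrier? And what does each level say about the reaction energy? What follows is electronic energy at B3LYP-D3(BJ)/def2-SVP in the gas phase wherever nothing else is named, with each barrier counted from the separated molecules.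

Let us take the shifts before the barriers, one level after another, each starting from the level of the geometry. To begin with, going from B3LYP-D3(BJ)/def2-SVP to PBE0-D3(BJ)/def2-SVP//B3LYP-D3(BJ)/def2-SVP, in electronic energy in the gas phase, lowers the barrier, counted from the separated molecules, by 1.6 kcal/mol. Turning to the next single point, going from B3LYP-D3(BJ)/def2-SVP to M06-2X/def2-TZVP//B3LYP-D3(BJ)/def2-SVP, in electronic energy in the gas phase, raises the barrier, counted from the separated molecules, by 4.2 kcal/mol. For the third, going from B3LYP-D3(BJ)/def2-SVP to ωB97M-V/def2-TZVP//B3LYP-D3(BJ)/def2-SVP, in electronic energy in the gas phase, raises the barrier, counted from the separated molecules, by 3.3 kcal/mol. And for the fourth, going from B3LYP-D3(BJ)/def2-SVP to ωB97X-D/def2-TZVP//B3LYP-D3(BJ)/def2-SVP, in electronic energy in the gas phase, raises the barrier, counted from the separated molecules, by 5.8 kcal/mol.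

Now for the barriers themselves, in the same order of levels. The calculation on the optimised saddle point has a barrier of 16.7 kcal/mol in electronic energy above the separated molecules at B3LYP-D3(BJ)/def2-SVP in the gas phase. The first single point yields a barrier of 15.1 kcal/mol in electronic energy above the separated molecules at PBE0-D3(BJ)/def2-SVP//B3LYP-D3(BJ)/def2-SVP in the gas phase. The second yields a barrier of 20.9 kcal/mol in electronic energy above the separated molecules at M06-2X/def2-TZVP//B3LYP-D3(BJ)/def2-SVP in the gas phase. The third comes out with a barrier of 20.0 kcal/mol in electronic energy above the separated molecules at ωB97M-V/def2-TZVP//B3LYP-D3(BJ)/def2-SVP in the gas phase. The fourth comes out with a barrier of 22.5 kcal/mol in electronic energy above the separated molecules at ωB97X-D/def2-TZVP//B3LYP-D3(BJ)/def2-SVP in the gas phase.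

Now the reaction energies, which compare the drawn product with the two starting molecules. For the optimised structures, the calculation has a -42.1 kcal/mol reaction energy in electronic energy between the separate, relaxed molecules of the two sides at B3LYP-D3(BJ)/def2-SVP in the gas phase. The first single point yields a -50.4 kcal/mol reaction energy in electronic energy between the separate, relaxed molecules of the two sides at PBE0-D3(BJ)/def2-SVP//B3LYP-D3(BJ)/def2-SVP in the gas phase. The second yields a -42.0 kcal/mol reaction energy in electronic energy between the separate, relaxed molecules of the two sides at M06-2X/def2-TZVP//B3LYP-D3(BJ)/def2-SVP in the gas phase. The third comes out with a -43.4 kcal/mol reaction energy in electronic energy between the separate, relaxed molecules of the two sides at ωB97M-V/def2-TZVP//B3LYP-D3(BJ)/def2-SVP in the gas phase. The fourth comes out with a -42.2 kcal/mol reaction energy in electronic energy between the separate, relaxed molecules of the two sides at ωB97X-D/def2-TZVP//B3LYP-D3(BJ)/def2-SVP in the gas phase.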